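`C[C:1]([CH3:9])=[CH:6]/[CH:3]=[N:7]/c1cccc(Br)c1>>C[C:1](=[CH2:9])/[CH:6]=[CH:3]\[NH:7]c1cccc(Br)c1`

`C[C:1]([CH3:9])=[CH:6]/[CH:3]=[N:7]/c1cccc(C(F)F)c1>>C[C:1](=[CH2:9])/[CH:6]=[CH:3]\[NH:7]c1cccc(C(F)F)c1`

Read from left to right, both reactions drawn here are of one class: each is a [1,5] sigmatropic shift of hydrogen from a methyl group, cis to the imine carbon and facing the lone pair of nitrogen, to the nitrogen of a 1-azadiene, giving a dienamine.

What stays the same in the bromo member and the difluoromethyl member is the whole reacting chain. Each starting molecule is an imine: N7 carries a benzene ring and is double-bonded to C3, C3 is joined to C6, and C6 is double-bonded to C1. C1 carries two methyl groups. The one that reacts is C9, and H9 is one of its three hydrogens; the other methyl group stands by as a spectator.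

In both reactions H9-N7 forms and H9-C9 breaks, so H9 passes from carbon to nitrogen. The chain rearranges its double bonds in the same step: C9-C1 rises to a double bond, C1-C6 drops to a single bond, C6-C3 rises to a double bond, and C3-N7 drops to a single bond.

The one change from member to member is the group on the benzene ring: a bromine atom in the bromo member, a difluoromethyl group in the difluoromethyl member. Either group stands meta to the ring carbon bonded to N7. It sits on no atom that gains or loses a bond and on no neighbour of such an atom; three bonds separate N7 from the ring carbon that carries it.

Each product is a dienamine: N7 now holds the former H9 and the ring, and C9 is a methylene end on C1, beside the spectator methyl group.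

At 1.0 kcal/mol or less a gap counts as too close to call; the zero of both barriers is the reactant at its lowest located minimum; the numbers compared are barriers at B3LYP-D3(BJ)/def2-SVP in the gas phase; the geometries come from B3LYP-D3(BJ)/def2-SVP for both kinds of energy, the harmonic frequencies from the same level; 298.15 K and 1 atm, ideal gas, are the conditions of the free energies.

The bromo member comes to a barrier of 26.4 kcal/mol in electronic energy, the difluoromethyl member to one of 25.5 kcal/mol, a gap of 0.9 kcal/mol: too close to call.

In free energy one finds a barrier of 24.3 kcal/mol for the bromo member and of 22.8 kcal/mol for the difluoromethyl member, a gap of 1.5 kcal/mol with the difluoromethyl member as the lower.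

The barriers move by -2.1 kcal/mol for the bromo member and by -2.7 kcal/mol for the difluoromethyl member between electronic energy and free energy; the difluoromethyl member's barrier less the bromo member's makes a gap of -0.9 kcal/mol before the change and of -1.5 kcal/mol after, a move of 0.6 kcal/mol.

Among 163 counted pairs that 135 reactions of the class form, barriers move by 1.9 kcal/mol in the median, gaps by 0.3 kcal/mol, each taken without its sign; in eight of ten pairs the gap moves by 0.7 kcal/mol at most; taken over the 91 pairs whose gap is called in electronic energy: the same order in free energy in 83, the other order in none, too close to call in 8; this pair is among those counted.

If a further pair of this class is in question, the gap in electronic energy stands for the gap in free energy, give or take 0.7 kcal/mol in eight cases of ten; a barrier by itself moves by 1.9 kcal/mol in the median, at least twice as far as a gap (0.3 kcal/mol); the 0.7 kcal/mol comes from the spread of the gaps' moves and says nothing of the error of the harmonic treatment.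

With 0.6 kcal/mol, the move of this pair's gap lies within the allowance of 0.7 kcal/mol; the order of the two is too close to call in electronic energy and called in free energy, with the difluoromethyl member the lower.

How often such an estimate holds was counted on some computed cases of the class; for further cases it may hold less often.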